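In `c1cc([C:5]2=[CH:7][CH:8]=[CH:2]C[CH2:6]2)ccn1>>c1cc([C:5]2=[CH:6]C[CH2:2][CH:8]=[CH:7]2)ccn1`, a pyridine ring sits on C5, bonded there through the ring carbon opposite its nitrogen, while C2, C6, C7 and C8 carry hydrogen alone beside their ring bonds. As drawn, from left to right, this step is a [1,5]-sigmatropic hydrogen shift.

The reactant, `[CH:8]1=[CH:2]C[CH2:6][C:5](c2ccncc2)=[CH:7]1`, is a cyclohexadiene: a six-membered carbon ring with two double bonds, linked by one single bond, and two neighbouring methylene groups. Its double bonds are C5-C7 and C8-C2, and the single bond between them is C7-C8. C5 therefore stands at one end of the diene and bears the pyridine ring, and C2 stands at the other end and bears one hydrogen. C7 and C8, the two inner carbons of this diene, bear one hydrogen each.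

One of the methylene groups is C6, which carries H6 and a second hydrogen and is bonded directly to C5, the carbon with the pyridine ring. The other methylene group has no label. It links C6 to C2, and none of its bonds changes in this step. The five carbons C6, C5, C7, C8 and C2 thus make an unbroken chain around the ring, with C6 and C2 at its two ends, and those two ends are the carbons between which H6 moves.

One bond forms and one breaks: H6-C2 forms and H6-C6 breaks. The other four changes lie in the carbon frame. C6-C5 rises to a double bond, C7-C8 rises to a double bond, C5-C7 drops to a single bond, and C8-C2 drops to a single bond.

The product, `[CH:8]1=[CH:7][C:5](c2ccncc2)=[CH:6]C[CH2:2]1`, is an isomer of the reactant and again a cyclohexadiene, now with its double bonds at C6-C5 and C7-C8. C2 has become a methylene group carrying the former H6 and its original hydrogen, and C6 is a ring carbon bearing one hydrogen. The pyridine ring stays on C5, which in the product is an inner carbon of the diene C6, C5, C7, C8.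

How far a bond has come means the share that it has made of its change in Wiberg bond order between the path's two ends; energies are electronic, at B3LYP-D3(BJ)/def2-SVP, in the gas phase, counted from the minimum at the reactant end of the path. 44.5 kcal/mol is the barrier, +1.9 kcal/mol the reaction energy. The saddle point in numbers: H6-C2 1.51 Å (bond order 0.44) and H6-C6 1.53 Å (bond order 0.43). At the saddle point the two forming and breaking bonds have come 50% of their way on the mean; its class, 508 steps computed alike, has a median of 49%, with eight of ten from 47% to 51%: this step lies at the upper edge of that span, within a point of its end. Of these steps the half with a reaction energy of -3.4 kcal/mol or under has its saddle points at a median of 49%, the other half at 50%: within a point of each other: in this class the two halves do not part; this step is of the half with the higher reaction energies. Beside two other classes computed alike, from the most downhill on, each with its median reaction energy and the median of how far the bonds have come at its saddle points: a 1,3-dipolar cycloaddition of a diazo compound to an alkyne, 233 steps: -44.0 kcal/mol, 27%; a 4 pi electrocyclic ring closure of a pentadienyl cation, 43 steps: -19.5 kcal/mol, 29%; this step's class, 508 steps: -3.4 kcal/mol, 49%. In this step's class the bonds have come within 2 points of the class's median in eight of ten or more of the steps: so much to allow for on a next step of the class.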